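Look at what sits on the reacting atoms in `C[CH:4]=[N+:3]=[N-:1].CCO[CH:2]=[C:6](C)C>>CCO[C@H:2]1[N:1]=[N:3][C@@H:4](C)[C:6]1(C)C`. C4, the carbon end of the diazo unit, carries one methyl group and one hydrogen. N1 is the terminal nitrogen of that unit, and N3 stands between N1 and C4. On the alkene, C2 carries one hydrogen and an ethoxy group, while C6 carries two methyl groups.

What must change? Bonds C4-C6 and N1-C2 form, and C4-N3 and C6-C2 each drop to a single bond. The product is a ring of five atoms: C2, N1, N3, C4 and C6.

The step drawn here, read from left to right, is a 1,3-dipolar cycloaddition of a diazo compound to an alkene.

What should the drawing alone tell you about the energies? Let us hear a blind forecaster on that. The forecaster reasoned that both partners were electron-rich. It argued that this mismatch should widen the frontier orbital gap and push the barrier up. It also expected the methyl groups on C4 and C6 to make the C4-C6 bond costly to build. For the overall energy, the forecaster reasoned that turning two pi bonds into two sigma bonds should release a great deal of energy. It judged that the quaternary C6 and the lost conjugation between ethoxy group and alkene should trim that gain.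

Now for the energies. Unless something else is named, barriers are counted from the separated molecules and given in electronic energy, in the gas phase, at ωB97M-V/def2-TZVP//B3LYP-D3(BJ)/def2-SVP. How high is the climb? The calculation gives a 19.5 kcal/mol barrier at ωB97M-V/def2-TZVP//B3LYP-D3(BJ)/def2-SVP in the gas phase, in electronic energy, above the separated molecules. The blind forecast of 22.0 kcal/mol for the barrier in electronic energy above the separated molecules at ωB97M-V/def2-TZVP//B3LYP-D3(BJ)/def2-SVP in the gas phase turned out 2.5 kcal/mol too high.

Counted from where, though? The separated molecules are one starting point, and the complex they form is another. From the second you face a 24.7 kcal/mol barrier at ωB97M-V/def2-TZVP//B3LYP-D3(BJ)/def2-SVP in the gas phase, in electronic energy, above the complex of the two partners. How far apart do the two starting points lie at the method that produced the structures? Counted from the complex of the two partners the barrier in electronic energy at B3LYP-D3(BJ)/def2-SVP in the gas phase is 6.9 kcal/mol higher than counted from the separated molecules. The depth of the complex is no sharp number here: in a double-zeta basis close partners borrow each other's basis functions, and that lowers both the complex and the transition state by a few kcal/mol against the separated molecules.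

Next, hold the structures fixed and change the method. Keeping the structures of the saddle point and of the minima on both sides as B3LYP-D3(BJ)/def2-SVP gave them, the barrier in electronic energy above the separated molecules in the gas phase is 15.5 kcal/mol at B3LYP-D3(BJ)/def2-SVP, 14.5 kcal/mol at B3LYP-D3(BJ)/6-31G(d), 18.2 kcal/mol at B3LYP-D3(BJ)/def2-TZVP, 18.8 kcal/mol at ωB97X-D/6-311+G(d,p) and 19.5 kcal/mol at ωB97M-V/def2-TZVP. How large are the shifts against the method that made those structures? Set against B3LYP-D3(BJ)/def2-SVP, B3LYP-D3(BJ)/def2-TZVP//B3LYP-D3(BJ)/def2-SVP raises the barrier, counted from the separated molecules, by 2.7 kcal/mol; both barriers are in electronic energy in the gas phase. Set against B3LYP-D3(BJ)/def2-SVP, ωB97X-D/6-311+G(d,p)//B3LYP-D3(BJ)/def2-SVP raises the barrier, counted from the separated molecules, by 3.3 kcal/mol; both barriers are in electronic energy in the gas phase.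

Solvent models come last, two media with two models each. Start with the first medium. Going from the gas phase to a conductor-like polarizable continuum model of acetonitrile at B3LYP-D3(BJ)/def2-SVP, in electronic energy, raises the barrier, counted from the separated molecules, by 1.3 kcal/mol. Going from the gas phase to the SMD (solvation model based on density) continuum model of acetonitrile at B3LYP-D3(BJ)/def2-SVP, in electronic energy, moves the barrier, counted from the separated molecules, by 0.8 kcal/mol: the two values count as about the same. Then take the other. Going from the gas phase to a conductor-like polarizable continuum model of toluene at B3LYP-D3(BJ)/def2-SVP, in electronic energy, moves the barrier, counted from the separated molecules, by 0.7 kcal/mol: the two values count as about the same. Going from the gas phase to the SMD (solvation model based on density) continuum model of toluene at B3LYP-D3(BJ)/def2-SVP, in electronic energy, moves the barrier, counted from the separated molecules, by 0.6 kcal/mol: the two values count as about the same.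

Where does the step lead? The path delivers a -33.7 kcal/mol reaction energy at ωB97M-V/def2-TZVP//B3LYP-D3(BJ)/def2-SVP in the gas phase, in electronic energy, between the minima at the two ends of the path. A second method yields a -24.6 kcal/mol reaction energy at B3LYP-D3(BJ)/def2-SVP in the gas phase, in electronic energy, between the minima at the two ends of the path. The separate molecules show a -40.1 kcal/mol reaction energy at ωB97M-V/def2-TZVP//B3LYP-D3(BJ)/def2-SVP in the gas phase, in electronic energy, between the separate, relaxed molecules of the two sides. The blind forecast of -30.0 kcal/mol for the reaction energy in electronic energy between the separate, relaxed molecules of the two sides at ωB97M-V/def2-TZVP//B3LYP-D3(BJ)/def2-SVP in the gas phase turned out 10.1 kcal/mol too high.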